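Two molecules enter both paths, the azide `Clc1cccc([N:9]=[N+:4]=[N-:8])c1` and the alkene `CS(=O)(=O)/[CH:6]=[CH:3]/C`, and what differs between the paths is the way they are joined. In the azide, N9 carries the chlorophenyl ring, N4 is the central nitrogen and N8 is the terminal one. In the alkene, C6 carries the methylsulfonyl group and C3 carries the methyl group. These two groups stand on opposite ends of the double bond, so the two ways of pairing the ends of the azide with the ends of the alkene give different products.

The methylsulfonyl-bearing carbon at substituted nitrogen path is drawn as `Clc1cccc([N:9]=[N+:4]=[N-:8])c1.CS(=O)(=O)/[CH:6]=[CH:3]/C>>CS(=O)(=O)[C@@H:6]1[N:9](c2cccc(Cl)c2)[N:4]=[N:8][C@H:3]1C`. Here N9-C6 and N8-C3 are the new bonds, and the methylsulfonyl group ends on the ring carbon joined to the nitrogen that carries the chlorophenyl ring. The methylsulfonyl-bearing carbon at terminal nitrogen path is drawn as `Clc1cccc([N:9]=[N+:4]=[N-:8])c1.CS(=O)(=O)/[CH:6]=[CH:3]/C>>CS(=O)(=O)[C@H:6]1[N:8]=[N:4][N:9](c2cccc(Cl)c2)[C@@H:3]1C`. Here N9-C3 and N8-C6 are the new bonds, and the methylsulfonyl group ends on the ring carbon joined to N8, with the methyl group on the carbon joined to N9. Either way two bonds form, the carbon-carbon double bond and the N4-N9 double bond each drop to a single bond, and the product is a five-membered ring of three nitrogens and two carbons: `C[C@@H:3]1[N:8]=[N:4][N:9](c2cccc(Cl)c2)[C@H:6]1S(C)(=O)=O` on the first path, `C[C@@H:3]1[C@@H:6](S(C)(=O)=O)[N:8]=[N:4][N:9]1c1cccc(Cl)c1` on the second. The central nitrogen N4 takes on no new partner in either product.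

The drawings show which bonds are to be made; they give neither distance nor energy. What separates the reacting atoms at each transition state? How high is the barrier on each path, and which pairing has the lower one?

Bond orders are Wiberg bond orders in the IAO basis and charges are IAO charges, at B3LYP-D3(BJ)/def2-SVP. At the saddle point of the first path the reacting atoms form a ring of five atoms, and the optimised structure has lengths of 2.13 Å for N9-C6 and 2.00 Å for N8-C3 at the transition state of the methylsulfonyl-bearing carbon at substituted nitrogen path. Turning to the methylsulfonyl-bearing carbon at terminal nitrogen path, with its other pairing, the calculation finds lengths of 2.16 Å for N9-C3 and 2.17 Å for N8-C6 at the transition state of the methylsulfonyl-bearing carbon at terminal nitrogen path.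

The next question is how high these two structures lie. The level is ωB97M-V/def2-TZVP//B3LYP-D3(BJ)/def2-SVP in the gas phase, the energies are given in electronic energy and a barrier is counted from the separated molecules, unless something else is named. For the two saddle points, from the methylsulfonyl-bearing carbon at terminal nitrogen path to the methylsulfonyl-bearing carbon at substituted nitrogen path the barrier in electronic energy above the separated molecules at ωB97M-V/def2-TZVP//B3LYP-D3(BJ)/def2-SVP in the gas phase goes up by 1.3 kcal/mol, from 18.4 kcal/mol to 19.7 kcal/mol. The methylsulfonyl-bearing carbon at terminal nitrogen path is favoured over the methylsulfonyl-bearing carbon at substituted nitrogen path, of the paths computed.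

Several questions remain on the two transition states, taken one at a time. Where on its path does each one stand? The transition state is early in both paths. Within one structure, how do the two new bonds compare? N9-C6 at the transition state of the methylsulfonyl-bearing carbon at substituted nitrogen path, 2.13 Å, is longer than N8-C3, 2.00 Å. On the other path, N8-C6 and N9-C3 are about equally far along at the transition state of the methylsulfonyl-bearing carbon at terminal nitrogen path.

What of the charges on the two outer nitrogens of the azide? The two paths are about the same in the charge on N9 and the charge on N8, all at the transition state. The two alkene carbons need a separate look. On the path that joins C6 to N9, the saddle point has a charge of -0.35 e on C6 at the transition state of the methylsulfonyl-bearing carbon at substituted nitrogen path and a charge of -0.11 e on C3. On the path that joins C6 to N8, the optimised structure has a charge of -0.40 e on C6 at the transition state of the methylsulfonyl-bearing carbon at terminal nitrogen path and a charge of -0.05 e on C3.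

Beyond the saddle points lie the two ring products. The reaction energy in electronic energy between the separate, relaxed molecules of the two sides at ωB97M-V/def2-TZVP//B3LYP-D3(BJ)/def2-SVP in the gas phase on the methylsulfonyl-bearing carbon at terminal nitrogen path, -31.4 kcal/mol, and that on the methylsulfonyl-bearing carbon at substituted nitrogen path, -30.5 kcal/mol, are about the same. The same two saddle points have a second pair of barriers, and the barrier in electronic energy above the separated molecules at B3LYP-D3(BJ)/def2-SVP in the gas phase on the methylsulfonyl-bearing carbon at terminal nitrogen path, 11.2 kcal/mol, and that on the methylsulfonyl-bearing carbon at substituted nitrogen path, 11.6 kcal/mol, are about the same.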